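Look at which groups sit on the reacting atoms in `CO[c:6]1o[cH:1][cH:2][cH:4]1.CCOC[CH:3]=[O:5]>>CCOC[C@H:3]1[C@H:1]2O[C@:6](OC)([CH:4]=[CH:2]2)[O:5]1`. C6 carries a methoxy group and the ring oxygen. C1 stands on the other side of that ring oxygen and carries a hydrogen. The aldehyde carbon C3 carries an ethoxymethyl chain and a double bond to O5.

What has to change? C1-C3 and C6-O5 are the new bonds. C3-O5 drops to a single bond, and so do C1-C2 and C4-C6, while C2-C4 rises to a double bond. As drawn, from left to right, this step is a hetero-Diels-Alder reaction of a diene with a heterodienophile.

What would a forecaster say from the drawing alone? The forecaster reasoned that the methoxy oxygen would push electron density through the ring onto C1. It reasoned that C1 should then seek the carbonyl carbon C3. The forecaster expected the methoxy group to lower the barrier compared with unsubstituted furan. It thought the ethoxymethyl group on C3 would help slightly. For the overall energy, one would expect the ring to give up its special stabilisation and the aldehyde to give up its carbonyl double bond. The forecaster judged that furan adducts would lie close to thermoneutral. It reasoned that three oxygens on C6 would tip the balance slightly downhill.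

Now for the numbers, and first the convention: the level is ωB97M-V/def2-TZVP//B3LYP-D3(BJ)/def2-SVP in the gas phase, the energies are given in electronic energy and a barrier is counted from the separated molecules, unless something else is named. How high is the climb? The step has a barrier of 14.7 kcal/mol at ωB97M-V/def2-TZVP//B3LYP-D3(BJ)/def2-SVP in the gas phase, in electronic energy, above the separated molecules. The blind forecast of 21.0 kcal/mol for the barrier in electronic energy above the separated molecules at ωB97M-V/def2-TZVP//B3LYP-D3(BJ)/def2-SVP in the gas phase turned out 6.3 kcal/mol too high.

But which barrier do you quote? Climb the ladder of energies one rung at a time. The next rung carries a barrier of 17.1 kcal/mol at ωB97M-V/def2-TZVP//B3LYP-D3(BJ)/def2-SVP in the gas phase, in electronic energy with zero-point energy, above the separated molecules. Above it stands a barrier of 16.0 kcal/mol at ωB97M-V/def2-TZVP//B3LYP-D3(BJ)/def2-SVP in the gas phase, in enthalpy, above the separated molecules.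

The free energy of activation is the difference in free energy between the saddle point and the starting molecules, the quantity that enters a rate expression. The calculation arrives at a barrier of 31.0 kcal/mol at ωB97M-V/def2-TZVP//B3LYP-D3(BJ)/def2-SVP in the gas phase, in free energy (harmonic, 1 atm), above the separated molecules. Beside it stands a barrier of 31.4 kcal/mol at ωB97M-V/def2-TZVP//B3LYP-D3(BJ)/def2-SVP in the gas phase, in free energy (low modes after Grimme, 1 atm), above the separated molecules.

And the standard state? One entry here is a barrier of 29.1 kcal/mol at ωB97M-V/def2-TZVP//B3LYP-D3(BJ)/def2-SVP in the gas phase, in free energy (harmonic, 1 M), above the separated molecules. Its partner is a barrier of 29.5 kcal/mol at ωB97M-V/def2-TZVP//B3LYP-D3(BJ)/def2-SVP in the gas phase, in free energy (low modes after Grimme, 1 M), above the separated molecules.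

Now keep the geometries and change the method. The barrier in electronic energy above the separated molecules in the gas phase, always with the saddle point and the minima on both sides as optimised at B3LYP-D3(BJ)/def2-SVP, comes to 11.2 kcal/mol at B3LYP-D3(BJ)/def2-SVP, 9.9 kcal/mol at B3LYP-D3(BJ)/6-31G(d), 16.1 kcal/mol at B3LYP-D3(BJ)/def2-TZVP, 12.2 kcal/mol at PBE0-D3(BJ)/def2-TZVP and 14.7 kcal/mol at ωB97M-V/def2-TZVP. What does each change do, measured from the level of the geometries? Take them in turn. In electronic energy in the gas phase, the change from B3LYP-D3(BJ)/def2-SVP to B3LYP-D3(BJ)/6-31G(d)//B3LYP-D3(BJ)/def2-SVP lowers the barrier, counted from the separated molecules, by 1.3 kcal/mol. Then, in electronic energy in the gas phase, the change from B3LYP-D3(BJ)/def2-SVP to B3LYP-D3(BJ)/def2-TZVP//B3LYP-D3(BJ)/def2-SVP raises the barrier, counted from the separated molecules, by 4.9 kcal/mol. And finally, in electronic energy in the gas phase, the change from B3LYP-D3(BJ)/def2-SVP to PBE0-D3(BJ)/def2-TZVP//B3LYP-D3(BJ)/def2-SVP moves the barrier, counted from the separated molecules, by 1.0 kcal/mol: the two values count as about the same.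

Where does the step lead? The two sides differ by a reaction energy of -6.5 kcal/mol at ωB97M-V/def2-TZVP//B3LYP-D3(BJ)/def2-SVP in the gas phase, in electronic energy, between the separate, relaxed molecules of the two sides. The blind forecast of -6.0 kcal/mol for the reaction energy in electronic energy between the separate, relaxed molecules of the two sides at ωB97M-V/def2-TZVP//B3LYP-D3(BJ)/def2-SVP in the gas phase turned out 0.5 kcal/mol too high, which counts as a hit. The path closes with a reaction energy of -3.9 kcal/mol at ωB97M-V/def2-TZVP//B3LYP-D3(BJ)/def2-SVP in the gas phase, in electronic energy, between the minima at the two ends of the path. The geometry's own level gives a reaction energy of 3.2 kcal/mol at B3LYP-D3(BJ)/def2-SVP in the gas phase, in electronic energy, between the minima at the two ends of the path.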